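Which bonds change between which atoms in the step `O=C1CC[N+:6](=[CH2:3])[N-:1]1.CC(C)[C:8]#[CH:5]>>CC(C)[C:8]1=[CH:5][N:1]2C(=O)CC[N:6]2[CH2:3]1`, and where does its computed barrier stand in its class? As drawn, from left to right, this step is a 1,3-dipolar cycloaddition of an azomethine imine to an alkyne.

The carbonyl group sits next to N1, which carries the formal negative charge and is bonded to N6. N6 carries the formal positive charge and holds the methylene end C3 by a double bond. The ring of this molecule has five members, among them the carbonyl carbon and two methylene carbons. In the alkyne, C8 bears the isopropyl group, C5 bears one hydrogen, and a triple bond joins the two. Two bonds form: C3-C8 joins the methylene end to the carbon with the isopropyl group, and N1-C5 joins the negatively charged nitrogen to the carbon with the hydrogen. C3-N6 drops to a single bond, and C8-C5 drops to a double bond. The formal charges on N1 and N6 are gone in the product. The new ring holds C3, C8, C5, N1 and N6, and it shares the nitrogen-nitrogen bond with the original ring.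

As its zero a barrier has the separated molecules; the structures are the gas-phase ones throughout, and a solvent model is laid on them in single-point calculations; the level is B3LYP-D3(BJ)/def2-SVP throughout, and the kind of energy is electronic. This step's barrier is 6.9 kcal/mol in the gas phase and 11.9 kcal/mol in a conductor-like polarizable continuum model of acetonitrile, a shift of +5.0 kcal/mol with the change of medium. In the class as counted, 187 steps, the barrier shifts by a median of +3.1 kcal/mol, in eight of ten steps by +1.7 kcal/mol to +5.7 kcal/mol; this step is one of the counted; it lies within that span. For a further step that belongs to this class, to get the barrier in the conductor-like model of acetonitrile, add 3.1 kcal/mol to the one in the gas phase, the margin being 2.6 kcal/mol (so far does the span reach from its median); the margin takes up the spread of the shift: how near a continuum model comes to a real solvent is another matter; the margin of this class is larger than half of its median shift (2.6 kcal/mol against 3.1 kcal/mol): in eight of ten counted steps the barrier shifts the same way, by +1.7 kcal/mol at one end and +5.7 kcal/mol at the other. On the present step 6.9 kcal/mol plus 3.1 kcal/mol comes out at 10.0 kcal/mol; the barrier computed in the conductor-like model of acetonitrile is 11.9 kcal/mol; the gap, 1.9 kcal/mol, lies inside the margin; with nothing added the gap would be 5.0 kcal/mol.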